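`c1coc([C@@H:9]([CH2:1][CH:8]=[CH2:5])[CH:7]=[CH2:2])c1>>c1coc(/[CH:9]=[CH:7]/[CH2:2][CH2:5][CH:8]=[CH2:1])c1`

`c1ccc(O[C@H:9]([CH2:1][CH:8]=[CH2:5])[CH:7]=[CH2:2])cc1>>c1ccc(O/[CH:9]=[CH:7]/[CH2:2][CH2:5][CH:8]=[CH2:1])cc1`

The two reactions drawn here belong to one class: read from left to right, each is a Cope rearrangement.

One change separates the two structures: the group on C9. The 2-furyl member has a five-membered ring with one oxygen there, joined to C9 through the ring carbon next to that oxygen. The phenoxy member has an oxygen on C9, and that oxygen carries a benzene ring. Everything else in the drawing is common to both. Each reactant is a chain of six carbons, running C5, C8, C1, C9, C7, C2, with a double bond at each end: C5-C8 on one side, C7-C2 on the other. C1 and C9 are the two saturated carbons in the middle of the chain. Note for later: in both members C5-C2 forms between the chain ends and C1-C9 breaks. C5-C8 drops to a single bond, C7-C2 drops to a single bond, C8-C1 rises to a double bond, and C9-C7 rises to a double bond. The changed group sits directly on C9, an atom of the breaking bond. Each product is again a chain of six carbons, running C1, C8, C5, C2, C7, C9, with a terminal double bond at C8-C1. The group stays on C9, now part of the trans double bond C9-C7.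

The kind of energy and the medium stay the same throughout: electronic energy, in the gas phase; one set of geometries, from B3LYP-D3(BJ)/def2-SVP, serves both levels; a gap is called only where it is larger than 1.0 kcal/mol; either member's barrier starts from the reactant at its lowest located minimum.

The barriers at M06-2X/def2-TZVP are 32.8 kcal/mol for the 2-furyl member and 36.5 kcal/mol for the phenoxy member: the two lie 3.7 kcal/mol apart, and the 2-furyl member has the lower barrier.

At ωB97M-V/def2-TZVP the barrier is 35.9 kcal/mol for the 2-furyl member and 39.0 kcal/mol for the phenoxy member; between the two lies a gap of 3.1 kcal/mol, the 2-furyl member being the lower.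

With the change of level the 2-furyl member's barrier moves by +3.1 kcal/mol and the phenoxy member's by +2.5 kcal/mol; with its sign, as the phenoxy member's barrier less the 2-furyl member's, the gap reads +3.7 kcal/mol and then +3.1 kcal/mol: a move of 0.6 kcal/mol.

Taking the counted pairs of the class together, 254 pairs of 197 reactions, 2.4 kcal/mol is the median size of a barrier's move and 0.3 kcal/mol that of a gap's; eight of ten gaps move by 0.5 kcal/mol or less; the order that is called at M06-2X/def2-TZVP, in 151 pairs, stands at ωB97M-V/def2-TZVP in 137, is turned round in none and is too close to call in 14; this pair is one of those counted.

Turning to a further pair of the class, take the gap at M06-2X/def2-TZVP as the estimate of the gap at ωB97M-V/def2-TZVP, usually to within 0.5 kcal/mol; a barrier by itself moves by 2.4 kcal/mol in the median, at least twice as far as a gap (0.3 kcal/mol); these numbers are on the change of level alone, not on how true either level is.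

The gap of this pair moves by 0.6 kcal/mol, which lies beyond the 0.5 kcal/mol that covers eight cases of ten; the 2-furyl member has the lower barrier at M06-2X/def2-TZVP and at ωB97M-V/def2-TZVP alike: the order holds.

How often such an estimate holds was counted on some computed cases of the class; for further cases it may hold less often.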